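Look at the reaction as drawn: `C/[CH:9]=[S+:2]/[O-:8].O=C(c1ccco1)[CH:7]=[CH2:5]>>C[C@@H:9]1[S:2][O:8][C@H:7](C(=O)c2ccco2)[CH2:5]1`. Two new bonds have to be made here, C9-C5 and O8-C7. On the way, C9-S2 drops to a single bond, and C5-C7 drops to a single bond. What do you end up with? C9, S2, O8, C7 and C5 now make a five-membered ring, with a methyl group on C9 and, on C7, the carbonyl group that carries the furan ring. As drawn, from left to right, this step is a 1,3-dipolar cycloaddition of a sulfine (a thiocarbonyl oxide) to an alkene.

The saddle point we are looking at today is endo, with the carbonyl group on C7 turned s-trans to the reacting C5-C7 double bond. So how high is the barrier of this step? And when somebody quotes that barrier to you, which number do they mean? Let us take those questions in order, and let us fix our terms at the start.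

Here is the convention: the level is ωB97M-V/def2-TZVP//B3LYP-D3(BJ)/def2-SVP in the gas phase and the energies are given in electronic energy, unless something else is named; a barrier is counted from the separated molecules. On that footing, the calculation arrives at a 19.2 kcal/mol barrier in electronic energy above the separated molecules at ωB97M-V/def2-TZVP//B3LYP-D3(BJ)/def2-SVP in the gas phase.

Now walk with me through the kinds of energy, beginning from that bare electronic energy. Bring in the zero-point energy, and you read a 20.6 kcal/mol barrier in electronic energy with zero-point energy above the separated molecules at ωB97M-V/def2-TZVP//B3LYP-D3(BJ)/def2-SVP in the gas phase. What about enthalpy? Here you have a 20.0 kcal/mol barrier in enthalpy above the separated molecules at ωB97M-V/def2-TZVP//B3LYP-D3(BJ)/def2-SVP in the gas phase. Free energy is the next stop, and the same saddle point stands at a 33.5 kcal/mol barrier in free energy (harmonic, 1 atm) above the separated molecules at ωB97M-V/def2-TZVP//B3LYP-D3(BJ)/def2-SVP in the gas phase. Treat the low modes differently, and the figure is a 34.3 kcal/mol barrier in free energy (low modes after Grimme, 1 atm) above the separated molecules at ωB97M-V/def2-TZVP//B3LYP-D3(BJ)/def2-SVP in the gas phase.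

There is one choice left to look at. A standard state is the agreed pressure or concentration at which each species is taken to stand when its free energy is quoted, and for dissolved species that reference is a concentration. Switch to that reference, and the harmonic treatment gives a 31.7 kcal/mol barrier in free energy (harmonic, 1 M) above the separated molecules at ωB97M-V/def2-TZVP//B3LYP-D3(BJ)/def2-SVP in the gas phase. With the low modes handled as before, you get a 32.4 kcal/mol barrier in free energy (low modes after Grimme, 1 M) above the separated molecules at ωB97M-V/def2-TZVP//B3LYP-D3(BJ)/def2-SVP in the gas phase.

Now leave the structures alone and vary the level of theory. With the saddle point and the minima on both sides kept as optimised at B3LYP-D3(BJ)/def2-SVP, the barrier in electronic energy above the separated molecules in the gas phase comes to 7.5 kcal/mol at B3LYP-D3(BJ)/def2-SVP, 7.8 kcal/mol at B3LYP-D3(BJ)/6-31G(d), 15.5 kcal/mol at B3LYP-D3(BJ)/def2-TZVP, 7.5 kcal/mol at PBE0-D3(BJ)/def2-SVP and 19.2 kcal/mol at ωB97M-V/def2-TZVP. What does each alternative do against the level of the geometries? Taking the shifts in turn, in electronic energy in the gas phase, the change from B3LYP-D3(BJ)/def2-SVP to B3LYP-D3(BJ)/6-31G(d)//B3LYP-D3(BJ)/def2-SVP moves the barrier, counted from the separated molecules, by 0.3 kcal/mol, which counts as about the same. Next, in electronic energy in the gas phase, the change from B3LYP-D3(BJ)/def2-SVP to B3LYP-D3(BJ)/def2-TZVP//B3LYP-D3(BJ)/def2-SVP raises the barrier, counted from the separated molecules, by 8.0 kcal/mol. Finally, in electronic energy in the gas phase, the change from B3LYP-D3(BJ)/def2-SVP to PBE0-D3(BJ)/def2-SVP//B3LYP-D3(BJ)/def2-SVP moves the barrier, counted from the separated molecules, by 0.0 kcal/mol, which counts as about the same.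

And where does the step lead? The step shows a reaction energy in electronic energy between the minima at the two ends of the path at B3LYP-D3(BJ)/def2-SVP in the gas phase that comes to -35.0 kcal/mol. The step has a reaction energy in electronic energy between the minima at the two ends of the path at ωB97M-V/def2-TZVP//B3LYP-D3(BJ)/def2-SVP in the gas phase that comes to -30.2 kcal/mol.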